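What sits on the atoms that react? The reaction as drawn is `FC(F)(F)c1cccc([N:8]=[N+:1]=[N-:4])c1.COC(=O)[C:7]#[N:2]>>COC(=O)[c:7]1[n:8](-c2cccc(C(F)(F)F)c2)[n:1][n:4][n:2]1`. N8, one end of the azide, carries a benzene ring, and that ring bears a trifluoromethyl group in the meta position. N4, the other end of the azide, carries no substituent, and N1 stands between the two. In the nitrile, C7 carries the methyl ester group and N2 carries no substituent. Which bonds have to be made? The drawing demands two new ones, N8-C7 and N4-N2. The product is drawn with a five-membered ring of one carbon and four nitrogens, and the ester group and the substituted benzene ring are still attached to it.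

As drawn, from left to right, this step is a 1,3-dipolar cycloaddition of an organic azide to a nitrile.

Before any barrier is quoted, a sceptic wants to know where the structures themselves were found. The saddle point and the minima on both sides were optimised at B3LYP-D3(BJ)/def2-SVP, and every other level named below is a single point on those geometries. Two questions remain open. How high is the saddle point, and how much does that number depend on the level chosen?

What follows is electronic energy at B3LYP-D3(BJ)/def2-SVP in the gas phase wherever nothing else is named, with each barrier counted from the complex of the two partners. The calculation gives a barrier of 25.9 kcal/mol in electronic energy above the complex of the two partners at B3LYP-D3(BJ)/def2-SVP in the gas phase. The whole step comes to a reaction energy of -22.2 kcal/mol in electronic energy between the minima at the two ends of the path at B3LYP-D3(BJ)/def2-SVP in the gas phase.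

A careful reader asks for a second answer to both questions. What does B3LYP-D3(BJ)/def2-TZVP say? The step now shows a barrier of 27.7 kcal/mol in electronic energy above the complex of the two partners at B3LYP-D3(BJ)/def2-TZVP//B3LYP-D3(BJ)/def2-SVP in the gas phase. Going from B3LYP-D3(BJ)/def2-SVP to B3LYP-D3(BJ)/def2-TZVP//B3LYP-D3(BJ)/def2-SVP, in electronic energy in the gas phase, raises the barrier, counted from the complex of the two partners, by 1.8 kcal/mol. Beside it stands a reaction energy of -18.6 kcal/mol in electronic energy between the minima at the two ends of the path at B3LYP-D3(BJ)/def2-TZVP//B3LYP-D3(BJ)/def2-SVP in the gas phase.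

And what of ωB97X-D/def2-SVP? Here the step carries a barrier of 28.6 kcal/mol in electronic energy above the complex of the two partners at ωB97X-D/def2-SVP//B3LYP-D3(BJ)/def2-SVP in the gas phase. Going from B3LYP-D3(BJ)/def2-SVP to ωB97X-D/def2-SVP//B3LYP-D3(BJ)/def2-SVP, in electronic energy in the gas phase, raises the barrier, counted from the complex of the two partners, by 2.7 kcal/mol. The two ends of the step are separated by a reaction energy of -29.4 kcal/mol in electronic energy between the minima at the two ends of the path at ωB97X-D/def2-SVP//B3LYP-D3(BJ)/def2-SVP in the gas phase.

What of ωB97M-V/def2-TZVP? This level brings a barrier of 29.1 kcal/mol in electronic energy above the complex of the two partners at ωB97M-V/def2-TZVP//B3LYP-D3(BJ)/def2-SVP in the gas phase. Going from B3LYP-D3(BJ)/def2-SVP to ωB97M-V/def2-TZVP//B3LYP-D3(BJ)/def2-SVP, in electronic energy in the gas phase, raises the barrier, counted from the complex of the two partners, by 3.2 kcal/mol. For the whole step it brings a reaction energy of -26.7 kcal/mol in electronic energy between the minima at the two ends of the path at ωB97M-V/def2-TZVP//B3LYP-D3(BJ)/def2-SVP in the gas phase.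

What, finally, of M06-2X/6-311+G(d,p)? Its answer for the saddle point is a barrier of 31.3 kcal/mol in electronic energy above the complex of the two partners at M06-2X/6-311+G(d,p)//B3LYP-D3(BJ)/def2-SVP in the gas phase. For the whole step it has a reaction energy of -23.5 kcal/mol in electronic energy between the minima at the two ends of the path at M06-2X/6-311+G(d,p)//B3LYP-D3(BJ)/def2-SVP in the gas phase. Going from B3LYP-D3(BJ)/def2-SVP to M06-2X/6-311+G(d,p)//B3LYP-D3(BJ)/def2-SVP, in electronic energy in the gas phase, raises the barrier, counted from the complex of the two partners, by 5.4 kcal/mol.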